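A: Start with what is drawn. The reactant is `C=CCSC(=C)c1ccco1`, with labels `c1coc([C:3]([S:5][CH2:9][CH:7]=[CH2:8])=[CH2:1])c1`. C3 carries three things: the furyl ring, the terminal methylene C1 through a double bond, and the sulfur S5. On the other side of S5 sits an allyl group, with C9 as the methylene on sulfur, then C7, then the terminal methylene C8.

B: And the product?

A: It is `[CH2:9]=[CH:7][CH2:8][CH2:1][C:3](=[S:5])c1ccco1`. The bond S5-C9 breaks and the new bond C1-C8 forms. C3-S5 rises to a double bond, and C9-C7 rises to a double bond. C1-C3 drops to a single bond, and C7-C8 drops to a single bond. The furyl ring stays on C3 throughout, now next to a thiocarbonyl group.

B: The reacting atoms are C1, C3, S5, C9, C7 and C8. What shape do they take at the saddle point?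

A: A ring of six atoms, in the boat form.

B: What would one expect from the structures alone?

A: The forecaster reasoned that a cyclic shift of this kind would pass through a single cyclic transition state without an intermediate. The forecaster thought the thiocarbonyl pi bond weak, so it expected a limited release of energy and a transition state in the middle of the path. The forecaster judged the sulfur-carbon bond long and weak, so its cleavage was expected to run ahead of the carbon-carbon bond formation. For the barrier, the forecaster assumed a value for the chair form of an aryl-substituted case and would add a penalty for the boat.

B: Then follow the path. Which conventions apply?

A: For energies, unless something else is named, an energy here is an electronic energy at B3LYP-D3(BJ)/def2-SVP in the gas phase, and a barrier is counted from the minimum at the reactant end of the path. For the bonds, the bond orders are of Wiberg's kind, in the IAO basis.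

B: Look at the top of the climb, at the two bonds that are made and lost.

A: 49% into the stretch of the path in which the bonds change, the electronic energy at B3LYP-D3(BJ)/def2-SVP in the gas phase stands at 20.4 kcal/mol above the minimum at the reactant end of the path; C1-C8 is 2.21 Å long (bond order 0.38), S5-C9 is 2.39 Å long (0.44).

B: Where does that place the saddle point?

A: The blind forecast that the transition state would be central holds: judged by how far the bond changes have come, the transition state is central.

B: How do the two bonds compare in timing?

A: S5-C9 reaches half of its change at 47% of the stretch of the path in which the bonds change, and C1-C8 reaches half of its change at 56% of that stretch. On the sequence, the blind forecast that S5-C9 would change before C1-C8 along the path has the numbers leaning in its favour: they put S5-C9 ahead, though not by enough on every measure for a firm call.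

B: Now look at the product end, at the same two distances.

A: 97% into the stretch of the path in which the bonds change, the electronic energy at B3LYP-D3(BJ)/def2-SVP in the gas phase stands at 2.8 kcal/mol above the minimum at the reactant end of the path; C1-C8 is 1.61 Å long (bond order 0.92), S5-C9 is 2.81 Å long (0.05).

B: Is there any stop between those points?

A: As to the form of the path, the blind forecast that the path would run in one stage holds: the path has a single stage.

B: How high is the climb?

A: The path itself has a barrier in electronic energy above the minimum at the reactant end of the path at B3LYP-D3(BJ)/def2-SVP in the gas phase that comes to 20.4 kcal/mol. A single-point energy on the same geometries yields a barrier in electronic energy above the minimum at the reactant end of the path at ωB97M-V/def2-TZVP//B3LYP-D3(BJ)/def2-SVP in the gas phase that comes to 28.4 kcal/mol.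

B: And the height against the forecast?

A: The blind forecast of 29.0 kcal/mol for the barrier in electronic energy above the minimum at the reactant end of the path at B3LYP-D3(BJ)/def2-SVP in the gas phase came out 8.6 kcal/mol too high.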